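`[CH2:7]=[N+:2]=[N-:3].Fc1c(F)c(F)c([C:4]#[CH:9])c(F)c1F`

Two hydrogens sit on C7, the carbon end of diazomethane, `[CH2:7]=[N+:2]=[N-:3]`. A pentafluorophenyl group sits on C4, the inner carbon of the alkyne `Fc1c(F)c(F)c([C:4]#[CH:9])c(F)c1F`, and the other alkyne carbon, C9, bears one hydrogen. The right side of the step is a single molecule, `Fc1c(F)c(F)c([C:4]2=[CH:9][CH2:7][N:2]=[N:3]2)c(F)c1F`. As drawn, from left to right, this step is a 1,3-dipolar cycloaddition of a diazo compound to an alkyne.

In diazomethane, C7 is doubly bonded to N2, and N2 is doubly bonded to the terminal nitrogen N3; N2 carries a formal positive charge and N3 a formal negative charge. In the alkyne, a triple bond joins C9 and C4. The ring carbon of the aryl group that is bonded to C4 bears no fluorine, and each of the other five ring carbons bears one fluorine atom, two of these carbons flanking the one bonded to C4. Two new bonds stand on the product side. C7-C9 forms between the methylene carbon and the hydrogen-bearing alkyne carbon, and N3-C4 forms between the terminal nitrogen and the aryl-bearing alkyne carbon. C7-N2 drops to a single bond, and the triple bond C9-C4 becomes a double bond. The new bonds close a ring of five atoms, in the sequence C4, C9, C7, N2, N3. Neither nitrogen carries a formal charge in the product.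

Each reaction energy is taken between the separate, relaxed molecules of the two sides; all energies are electronic energies in the gas phase; the geometries come from B3LYP-D3(BJ)/def2-SVP and stay the same at both levels. This step's reaction energy is -54.3 kcal/mol at B3LYP-D3(BJ)/def2-SVP and -49.2 kcal/mol at B3LYP-D3(BJ)/def2-TZVP; the shift is +5.1 kcal/mol. Within the class, over 479 counted steps, the median shift is +5.4 kcal/mol, with eight of ten between +4.5 kcal/mol and +7.5 kcal/mol; this step is among those counted and lies inside that span. For a further step in this class, the class's rule gives that step's reaction energy at B3LYP-D3(BJ)/def2-TZVP as the one at B3LYP-D3(BJ)/def2-SVP plus 5.4 kcal/mol, with a margin of 2.1 kcal/mol, that span's farthest reach from its median; it is the shift's spread that the margin measures: how near either level comes to the true value is another matter. On this step: -54.3 kcal/mol plus 5.4 kcal/mol gives -48.9 kcal/mol; at B3LYP-D3(BJ)/def2-TZVP the calculation gives -49.2 kcal/mol; the two values lie 0.3 kcal/mol apart, inside the margin.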